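Start with the groups on and next to the reacting atoms in `C[Se@@:4]([CH2:9][C:5](c1ccc(Cl)cc1)=[CH2:6])=[O:8]>>C[Se:4][O:8][CH2:6][C:5](c1ccc(Cl)cc1)=[CH2:9]`. The step drawn here, read from left to right, is a [2,3]-sigmatropic rearrangement of an allylic sulfoxide or selenoxide (the Mislow-Evans type). The left-hand molecule is a selenoxide: Se4 carries a methyl group, the oxygen O8 and the methylene carbon C9, and it is drawn as a stereocentre. C9 is bonded to C5, the middle carbon of a three-carbon allyl unit. C5 has no hydrogen and bears a para-chlorophenyl group. Its double bond runs to C6, a methylene end with two hydrogens, as C9 also has. Selenium therefore sits on one end of the allyl unit, and C6 at the other end is open. On going to the right-hand molecule, C6-O8 forms and C9-Se4 breaks. C5-C9 rises to a double bond, C6-C5 drops to a single bond, and Se4-O8 drops to a single bond. In the product, oxygen links selenium to C6, selenium has two neighbours, the methyl group and O8, and C9 is the methylene end of the alkene. The zero of every barrier is the reactant at its lowest located minimum; a solvent model enters by single points alone, on the geometries optimised in the gas phase; one level serves throughout, B3LYP-D3(BJ)/def2-SVP, and the energies are electronic. From the gas phase to a conductor-like polarizable continuum model of acetonitrile this step's barrier goes from 10.9 kcal/mol to 12.9 kcal/mol; that makes a shift of +2.0 kcal/mol. Taking the 157 counted steps of the class together, the barrier shifts by a median of +2.8 kcal/mol, in eight of ten steps by +1.9 kcal/mol to +3.4 kcal/mol; this step is one of the counted; it lies within that span. Where a further step of this class comes in, to get the barrier in the conductor-like model of acetonitrile, add 2.8 kcal/mol to the one in the gas phase; the margin on that is 0.9 kcal/mol, the farthest that the span runs from its median; the margin tells how well the one medium's barrier can stand in for the other's, nothing on the continuum model's accuracy. Taking this step as the case, 10.9 kcal/mol plus 2.8 kcal/mol is 13.7 kcal/mol; in the conductor-like model of acetonitrile the calculation finds 12.9 kcal/mol, and that leaves 0.8 kcal/mol, inside the margin; had nothing been added, 2.0 kcal/mol would lie between the two.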